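`FC(F)(F)c1ccc(-[c:4]2[n:1][n:8][n:3](-c3ccccc3)[n:9]2)cc1`

Notes to self, straight off the drawing: C4 carries a phenyl ring with a trifluoromethyl group para to the attachment point, N3 carries a plain phenyl ring, and N1, N8 and N9 carry nothing beyond their ring neighbours. The whole step as drawn: `FC(F)(F)c1ccc(-[c:4]2[n:1][n:8][n:3](-c3ccccc3)[n:9]2)cc1>>FC(F)(F)c1ccc([C:4]#[N+:9][N-:3]c2ccccc2)cc1.[N:1]#[N:8]`. The step drawn here, read from left to right, is a loss of dinitrogen from a 2,5-disubstituted tetrazole to a nitrile imine.

Now the atoms. The reactant `FC(F)(F)c1ccc(-[c:4]2[n:1][n:8][n:3](-c3ccccc3)[n:9]2)cc1` has one five-membered ring, made of one carbon and four nitrogens, beside its two six-membered aryl rings. Walking round the five-membered ring by label: C4 is bonded to N1, N1 to N8, N8 to N3, N3 to N9, and N9 back to C4. So C4 sits between N1 and N9, and N3 sits between N8 and N9. C4 is the one ring carbon, N3 is the one ring nitrogen with a substituent, and N9 is the one atom bonded to both C4 and N3. N1 and N8 are the neighbouring pair with no substituent.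

Two ring bonds break: C4-N1 breaks, and N3-N8 breaks. Nothing new is joined in this step: no atom pair that was apart in the ring ends up bonded. N1 and N8 leave as `[N:1]#[N:8]`, with N8-N1 drawn as a triple bond. The other product, `FC(F)(F)c1ccc([C:4]#[N+:9][N-:3]c2ccccc2)cc1`, is an open chain with no five-membered ring: C4-N9 is drawn as a triple bond, N9 bears a formal plus charge, and N3 bears a formal minus charge beside its phenyl ring.

Electronic energies in the gas phase, barriers from the minimum at the reactant end of the path; both levels on geometries from B3LYP-D3(BJ)/def2-SVP. Between M06-2X/def2-TZVP and ωB97M-V/def2-TZVP this step's barrier moves by +1.9 kcal/mol: from 46.1 kcal/mol to 48.0 kcal/mol. Its class, 55 steps computed alike, has a median of +1.3 kcal/mol for that change, with eight of ten from +1.0 kcal/mol to +1.5 kcal/mol: this step lies over the upper end of that span. In eight of ten or more of these steps the class's median, added to the barrier at M06-2X/def2-TZVP, gave the barrier at ωB97M-V/def2-TZVP to within 0.3 kcal/mol: on a next step of the class computed alike allow for that much. For this step the sum is 47.4 kcal/mol and the barrier at ωB97M-V/def2-TZVP 48.0 kcal/mol: 0.6 kcal/mol apart, outside the allowance; without the median added the miss is 1.9 kcal/mol; this step is itself among the 55 steps counted.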